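Notes to self on one step: `O=C[C:7]([CH:1]=[C:2]=[O:6])=[O:10].C1C[C:4](=[O:5])C1>>O=C[C:7]1=[CH:1][C:2](=[O:6])[O:5][C:4]2(CCC2)[O:10]1`.

The forecaster thought the two new bonds should not form in step.

As drawn, from left to right, this step is a [4+2] cycloaddition of an alpha-oxoketene with a carbonyl compound to a 1,3-dioxin-4-one.

Partner A is `[O:6]=[C:2]=[CH:1][C:7](=[O:10])C=O`, which bears C1, C2, O6, C7 and O10, and partner B is `[O:5]=[C:4]1CCC1`, which bears C4 and O5.

Reading the drawing before going on. C2 is the ketene carbon, bonded to C1 and O6. C7 carries O10, C1 and the formyl group. C4 and O5 make up the carbonyl group of the four-membered ring. Two bonds form, O10-C4 and C2-O5. C7-C1 rises to a double bond, while C1-C2 and O10-C7 each drop to a single bond. C4-O5 drops to a single bond as well. The product has a six-membered ring that shares one carbon with a four-membered ring.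

Back to the forecast. The forecaster reasoned that C2 would be strongly electrophilic because the formyl group on C7 would pull electron density out of the conjugated system. It expected O5 to be the nucleophilic end of partner B and to lead the event by attacking C2. It judged O10 to be a weak nucleophile and expected O10-C4 to trail and to stay long at the saddle point. It pictured a concerted but highly asynchronous transition state and guessed a length for each forming bond on that basis of attack and lag.

For the energy, the forecaster reasoned that losing the ketene conjugation would cost something. It expected the geometric demands of forcing two oxygen atoms into a ring to cost more, and it thought the tightening of two molecules into one would add to that. It assumed the formyl group would help, and it guessed a barrier above the complex from these considerations. It concluded that one bond well along and the other hardly started should make an intermediate degree of bonding overall, and that the transition state would be central.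

Now the calculation, geometry first. The optimised saddle point has a single imaginary frequency of 221i cm-1. Of the two forming bonds, the ketene carbon's contact comes with C2-O5 at 1.85 Å at the transition state; the forecast of 1.85 Å for C2-O5 was exactly right, which counts as a hit. The contact to the carbonyl carbon of partner B stands with O10-C4 at 2.22 Å. The forecast of 2.35 Å for O10-C4 was 0.13 Å too long, which counts as a hit. For scale, the path ends with C2-O5 at 1.38 Å at the product end of the path and O10-C4 at 1.43 Å. In the imaginary mode itself, of the stretching of the two forming bonds in the imaginary mode, C2-O5 makes up 59%.

Energies next: barriers are counted from the complex of the two partners; unless something else is named they are given in electronic energy, in the gas phase, at ωB97M-V/def2-TZVP//B3LYP-D3(BJ)/def2-SVP. Keeping the structures of the saddle point and of the minima on both sides as B3LYP-D3(BJ)/def2-SVP gave them, the barrier in electronic energy above the complex of the two partners in the gas phase is 5.4 kcal/mol at B3LYP-D3(BJ)/def2-SVP, 9.4 kcal/mol at M06-2X/def2-TZVP, 7.3 kcal/mol at ωB97X-D/def2-SVP, 9.7 kcal/mol at ωB97X-D/def2-TZVP and 8.4 kcal/mol at ωB97M-V/def2-TZVP. The blind forecast of 17.0 kcal/mol for the barrier in electronic energy above the complex of the two partners at ωB97M-V/def2-TZVP//B3LYP-D3(BJ)/def2-SVP in the gas phase was 8.6 kcal/mol too high. The whole step comes with a reaction energy of -21.1 kcal/mol in electronic energy between the minima at the two ends of the path at ωB97M-V/def2-TZVP//B3LYP-D3(BJ)/def2-SVP in the gas phase.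

What does reaching the saddle point cost each partner? The electronic distortion energy of partner A at B3LYP-D3(BJ)/def2-SVP in the gas phase, 19.2 kcal/mol, is larger than that of partner B, 3.6 kcal/mol. Against that stands an electronic interaction energy of -24.6 kcal/mol between the two distorted partners at the transition state at B3LYP-D3(BJ)/def2-SVP in the gas phase.

Then the frontier orbitals. Partner A has the HOMO of partner A at -7.3 eV at B3LYP-D3(BJ)/def2-SVP and the LUMO of partner A at -2.9 eV at B3LYP-D3(BJ)/def2-SVP. Partner B has the HOMO of partner B at -6.8 eV at B3LYP-D3(BJ)/def2-SVP and the LUMO of partner B at -0.8 eV at B3LYP-D3(BJ)/def2-SVP. Across the two partners, the gap from the HOMO of partner B to the LUMO of partner A at B3LYP-D3(BJ)/def2-SVP, 3.9 eV, is smaller than the gap from the HOMO of partner A to the LUMO of partner B at B3LYP-D3(BJ)/def2-SVP, 6.5 eV.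

For the remaining questions, the charges are IAO charges and the bond orders are of Wiberg's kind, in the IAO basis, at B3LYP-D3(BJ)/def2-SVP. On charge, partner A has taken up 0.19 e of charge at the transition state, and partner B has given up 0.19 e of charge at the transition state.

How far have the bonds come? The saddle point shows C2-O5 with a bond order of 0.38 at the transition state and O10-C4 with a bond order of 0.16. Inside partner A the chain has C7-C1 with a bond order of 1.27, C1-C2 with a bond order of 1.37 and O10-C7 with a bond order of 1.57. The carbonyl group of partner B has C4-O5 with a bond order of 1.62, and the ketene end of partner A has O6-C2 with a bond order of 2.00. C2-O5 has covered 37% of the way to its product bond order, and O10-C4 has covered 17% of the way to its product bond order. On average the two forming bonds stand at 27% of their change in bond order, with a synchronicity of 0.62 at the transition state for the pair.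

The blind forecast that the transition state would be central does not hold: the saddle point is early.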